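`CS[C:9](=[S:6])[O:8][C@@:4](C)(C(C)C)[CH3:2]>>CS[C:9]([SH:6])=[O:8].CC(C)[C:4](C)=[CH2:2]`

`CS[C:9](=[S:6])[O:8][C@:4](C)(C(C)=O)[CH3:2]>>CS[C:9]([SH:6])=[O:8].CC(=O)[C:4](C)=[CH2:2]`

Read from left to right, both reactions drawn here are of one class: each is a Chugaev elimination.

Common to the isopropyl member and the acetyl member is a tertiary xanthate ester: the thiocarbonyl carbon C9 carries the double-bonded sulfur S6, a methylsulfanyl group and the oxygen O8, and O8 is bound to the tertiary carbon C4. C4 also bears an unlabelled methyl group and the methyl carbon C2, one of whose hydrogens is H2. Both reactions are drawn with the same changes: the H2-S6 bond forms, while the H2-C2 bond and the C4-O8 bond break. C2-C4 rises to a double bond, O8-C9 rises to a double bond, and C9-S6 drops to a single bond. The reacting atoms H2, C2, C4, O8, C9 and S6 form a ring of six atoms. The one group that differs is the fourth substituent on C4, and it sits directly on an atom that loses its bond to O8: an isopropyl group in the isopropyl member, and an acetyl group, joined through its carbonyl carbon, in the acetyl member. Both members give the same sulfur product, in which C9 carries O8 as a carbonyl oxygen, S6 as a thiol sulfur with the former H2, and the methylsulfanyl group. The other product is an alkene whose C4 keeps the methyl group and the isopropyl group or the acetyl group.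

Gaps of 1.0 kcal/mol or less are left uncalled; both members' barriers are counted from the reactant at its lowest located minimum; electronic energy and the gas phase apply to every barrier here; one set of geometries, from B3LYP-D3(BJ)/def2-SVP, serves both levels. The barriers at B3LYP-D3(BJ)/def2-SVP are 27.4 kcal/mol for the isopropyl member and 29.7 kcal/mol for the acetyl member: the isopropyl member has the lower barrier, by 2.3 kcal/mol. For the isopropyl member the barrier at ωB97M-V/def2-TZVP is 33.5 kcal/mol, for the acetyl member it is 37.7 kcal/mol; the isopropyl member's is the lower by 4.2 kcal/mol. From B3LYP-D3(BJ)/def2-SVP to ωB97M-V/def2-TZVP the isopropyl member's barrier moves by +6.1 kcal/mol and the acetyl member's by +8.0 kcal/mol; taken as the acetyl member's barrier less the isopropyl member's, the gap is +2.3 kcal/mol at B3LYP-D3(BJ)/def2-SVP and +4.2 kcal/mol at ωB97M-V/def2-TZVP, a move of 1.9 kcal/mol. For the 74 pairs counted in this class, which 90 reactions make up, the median size of a barrier's move is 6.0 kcal/mol, that of a gap's move 0.6 kcal/mol; 1.2 kcal/mol or less is the move of eight gaps in ten; of the 55 pairs whose gap is called at B3LYP-D3(BJ)/def2-SVP, the order at ωB97M-V/def2-TZVP is the same in 45, the reverse in none and too close to call in 10; this pair is among those counted. When a further pair of the class is taken up, the gap at B3LYP-D3(BJ)/def2-SVP carries over to ωB97M-V/def2-TZVP as it is, within 1.2 kcal/mol in eight cases of ten; a single barrier is another matter: its median move, 6.0 kcal/mol, is at least twice the gap's, 0.6 kcal/mol; what is counted is what the change of level does to a pair's gap, not the error of either level. For this pair the gap's move is 1.9 kcal/mol: beyond the 1.2 kcal/mol that covers eight cases of ten; the order of the two holds, with the isopropyl member the lower at B3LYP-D3(BJ)/def2-SVP as at ωB97M-V/def2-TZVP.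

How often such an estimate holds was counted on some computed cases of the class; for further cases it may hold less often.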